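`N#Cc1cccc(/[C:7]([CH3:1])=[CH:6]/[CH:2]=[O:4])c1`

Study notes on one enal going to its dienol. As drawn, C7 carries three groups: the methyl carbon C1, the alkene carbon C6, and a phenyl ring with a cyano group meta to the point of attachment. C6 bears one hydrogen and links C7 to the aldehyde carbon C2, which holds one hydrogen and the carbonyl oxygen O4. H1 is one of the three hydrogens on C1, and O4 carries no hydrogen in the reactant.

The step as drawn: `N#Cc1cccc(/[C:7]([CH3:1])=[CH:6]/[CH:2]=[O:4])c1>>N#Cc1cccc([C:7](=[CH2:1])/[CH:6]=[CH:2]\[OH:4])c1`.

As drawn, from left to right, this step is a [1,5] sigmatropic shift of hydrogen from a methyl group, cis to the carbonyl group, to the oxygen of an enone or enal, giving a dienol.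

The H1-C1 bond breaks and the H1-O4 bond forms, which makes O4 a hydroxyl oxygen on C2. C1-C7 rises to a double bond, and C1 becomes a methylene end with its two remaining hydrogens. C7-C6 drops to a single bond. C6-C2 rises to a double bond, drawn with C7 and O4 cis across it. C2-O4 drops to a single bond.

Barriers are heights above the reactant at its lowest located minimum; the barriers told here are electronic energies, all at B3LYP-D3(BJ)/def2-SVP; the geometries are those optimised in the gas phase, and a solvent model enters by single-point energies on them. This step's barrier stands at 26.1 kcal/mol in the gas phase and at 27.4 kcal/mol in a conductor-like polarizable continuum model of acetonitrile: a change of +1.3 kcal/mol. Looking at all 169 counted steps of this class, the shift of the barrier has +1.1 kcal/mol as its median and +0.7 kcal/mol to +1.5 kcal/mol as the span of eight in ten; this step belongs to those counted and lies within that span. With a further step of the class in view, add 1.1 kcal/mol to its barrier in the gas phase to estimate the one in the conductor-like model of acetonitrile, plus or minus 0.4 kcal/mol, the span's greatest distance from the median; the margin tells how well the one medium's barrier can stand in for the other's, nothing on the continuum model's accuracy. On the present step 26.1 kcal/mol plus 1.1 kcal/mol comes out at 27.2 kcal/mol, and the calculation in the conductor-like model of acetonitrile has 27.4 kcal/mol, a distance of 0.2 kcal/mol, inside the margin; the barrier in the gas phase, left as it is, lies 1.3 kcal/mol from the value computed in the conductor-like model of acetonitrile.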